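Let us begin at the reactant end of the path, with the two molecules as drawn. On one side you have the aryl azide `FC(F)(F)c1ccc([N:4]=[N+:5]=[N-:3])cc1`. N4 carries the benzene ring, N5 stands in the middle of the nitrogen chain, and N3 is the terminal atom. As drawn, N5 bears a formal positive charge and N3 a formal negative one. A trifluoromethyl group stands on the benzene ring, para to N4. On the other side you have the alkyne `C[C:7]#[C:2]Br`, where C2 carries the bromine and C7 carries the methyl group.

Now jump to the product, `C[c:7]1[n:3][n:5][n:4](-c2ccc(C(F)(F)F)cc2)[c:2]1Br`. What do you see? A new five-membered ring, made of three nitrogens and two carbons, and neither formal charge remains. Which end of the azide has met which alkyne carbon? Read the labels: the nitrogen with the aryl group is now bonded to the carbon with the bromine, and the terminal nitrogen to the carbon with the methyl group. So two bonds form, N4-C2 and N3-C7, and no bond breaks. C2-C7 is drawn as a triple bond at the start and stands as a ring bond in the product. N5-N3 stands as a ring bond there too.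

That leaves you with some open questions. Where on the path does the transition state lie, and how high is it? Do N4-C2 and N3-C7 change together, or one after the other? How many stages does the path have?

You need two conventions to follow the numbers. Energies are given in electronic energy at B3LYP-D3(BJ)/def2-SVP in the gas phase, unless something else is named, and a barrier is counted from the complex of the two partners. Also, by bond order is meant the Wiberg bond order in the IAO basis, by charge the IAO charge.

Now walk along the path, and keep your eye on the two distances between the azide ends and the alkyne carbons, and on the bond orders that go with them. Here is a point on the climb. 24% into the stretch of the path in which the bonds change, the electronic energy at B3LYP-D3(BJ)/def2-SVP in the gas phase stands at 21.7 kcal/mol above the complex of the two partners; N4-C2 is 2.30 Å long (bond order 0.20), N3-C7 is 2.19 Å long (0.25).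

Where, then, is the top? The transition state lies at 28% of the stretch of the path in which the bonds change, and judged by how far the bond changes have come, the transition state is early. How high is that saddle point? The climb comes out as a 21.9 kcal/mol barrier in electronic energy above the complex of the two partners at B3LYP-D3(BJ)/def2-SVP in the gas phase, and right beside it stands a 26.2 kcal/mol barrier in electronic energy above the complex of the two partners at ωB97M-V/def2-TZVP//B3LYP-D3(BJ)/def2-SVP in the gas phase.

Which of the two new bonds has come further at that saddle point? N3-C7 and N4-C2 are about equally far along at the transition state. And what about the stretch as a whole? Take each new bond in turn. N3-C7 reaches half of its change at 51% of the stretch of the path in which the bonds change, and N4-C2 reaches half of its change at 58% of that stretch.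

How many stages did we count? The path runs in one stage.

Walk on now to the product end, where the five-membered ring stands closed, and look at the same two bonds one last time. 99% into the stretch of the path in which the bonds change, the electronic energy at B3LYP-D3(BJ)/def2-SVP in the gas phase stands at 45.5 kcal/mol below the complex of the two partners; N4-C2 is 1.47 Å long (bond order 1.12), N3-C7 is 1.39 Å long (1.26).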